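`O=S(=O)(c1ccccc1)[N:7]=[N+:8]=[N-:1].C[C:5]([N+](=O)[O-])=[CH2:6]`

Two bonds have to be made, and none has to break outright. N7-C5 forms between the azide nitrogen that bears the sulfonyl group and the disubstituted carbon of the alkene, and in the same step N1-C6 forms between the unsubstituted terminal nitrogen and the methylene carbon. N7-N8 drops to a single bond, and C5-C6 drops to a single bond. N1 and N8 are drawn with a double bond between them in the azide and again in the product.

The azide, `O=S(=O)(c1ccccc1)[N:7]=[N+:8]=[N-:1]`, is a chain of three nitrogen atoms, drawn with a formal positive charge on the central atom N8 and a formal negative charge on the terminal atom N1. Its other terminal nitrogen, N7, carries the phenylsulfonyl group, in which the sulfur bears two oxygens and a phenyl ring. The alkene, `C[C:5]([N+](=O)[O-])=[CH2:6]`, has its double bond between C5 and C6. C5 bears a methyl group and a nitro group, and the nitrogen of the nitro group is attached directly to it. C6 is a methylene end with two hydrogens.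

The product, `C[C@:5]1([N+](=O)[O-])[N:7](S(=O)(=O)c2ccccc2)[N:8]=[N:1][CH2:6]1`, is a triazoline, a ring of five atoms, three of them nitrogen and two carbon. Read round the ring, the atoms run N7, N8, N1, C6, C5 and back to N7. The phenylsulfonyl group remains on N7, which is now a ring nitrogen with single bonds to sulfur, N8 and C5. C5 is a ring carbon that keeps the methyl and nitro groups, with N7 and C6 as its ring neighbours; it has four different substituents, and the product is drawn with one configuration there. C6 is the ring methylene, between C5 and N1. N8 and N1 carry no substituent.

47 reactions that we have computed ourselves make up a card of this reaction's class: each, as drawn, a 1,3-dipolar cycloaddition of an azide to an alkene, each with a path that joins its two ends; all of them are computed here along the path that bonds the substituted carbon of the alkene to the substituted nitrogen of the azide, and pair an azide with a 1,1-disubstituted alkene; the card was counted without this reaction, of which the same holds. Energies are electronic energies at ωB97M-V/def2-TZVP//B3LYP-D3(BJ)/def2-SVP in the gas phase; a barrier counts from the separated molecules. On the card the middle eight tenths of the barriers run from 16.1 kcal/mol to 21.1 kcal/mol, around a median of 18.1 kcal/mol: that median is the estimate for this reaction. The card's test on itself: each member is left out in turn and given the median of the others; the mean absolute error is 2.1 kcal/mol, and 57% of the estimates lie within two kcal/mol. This reaction's calculated barrier is 18.6 kcal/mol. Against the card's middle eight tenths this barrier lies inside the span. The estimate missed by 0.5 kcal/mol, too low; that is smaller than the card's mean error of 2.1 kcal/mol. At the saddle point, N7-C5: between 2.15 Å and 2.27 Å in eight of ten of the card's reactions, 2.20 Å in their median, which is the estimate, 2.14 Å in the calculation, 0.06 Å apart; N1-C6: between 1.99 Å and 2.12 Å in eight of ten of the card's reactions, 2.06 Å in their median, which is the estimate, 2.03 Å in the calculation, 0.03 Å apart. Of the two forming bonds, estimate and calculation have the same one as the longer: N7-C5. The saddle point is early, judged by how far the bond changes have come.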